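`C[C:6]#[N+:1][CH-:3]/[C:9](C)=[C:5](/c1ccc(F)cc1)[CH3:2]`

Bond H2-C6 has to be made and bond H2-C2 has to be broken in this step: `C[C:6]#[N+:1][CH-:3]/[C:9](C)=[C:5](/c1ccc(F)cc1)[CH3:2]>>C/[CH:6]=[N:1]/[CH:3]=[C:9](/C)[C:5](c1ccc(F)cc1)=[CH2:2]`. As drawn, from left to right, this step is a [1,6] shift of hydrogen from a methyl group, cis to the dipole on the far carbon of the vinyl group, to the nitrile carbon of a C-vinyl nitrile ylide, giving a 2-azatriene. The reactant is an open chain of six carbon and nitrogen atoms, running from C6 through N1, C3, C9 and C5 to C2. At one end, C6 carries a methyl group and is tied to N1 by a triple bond. N1 bears a formal positive charge, and its neighbour C3, which has one hydrogen, bears a formal negative charge. C9 carries a methyl group of its own and is joined to C5 by a double bond. C5 holds a para-fluorophenyl group as well as C2, the methyl carbon at the other end of the chain, with H2 among its three hydrogens. H2 passes from C2 to C6. In the product C6 holds the former H2 beside its methyl group, and its link to N1 is a double bond. C3-C9 rises to a double bond, C5-C9 drops to a single bond, and C2-C5 rises to a double bond. C2 is now a methylene end with two hydrogens, and C5 carries that methylene end, the para-fluorophenyl group and C9. The product has no formal charge on any atom. The barriers told here are electronic energies, all at B3LYP-D3(BJ)/def2-SVP; no structure was relaxed in a solvent model: each such model acts on the gas-phase geometries as they are; each barrier stands above the reactant at its lowest located minimum. For this step the calculation gives a barrier of 11.2 kcal/mol in the gas phase and of 11.7 kcal/mol in a conductor-like polarizable continuum model of toluene, a shift of +0.5 kcal/mol with the change of medium. In the class as counted, 166 steps, eight of ten shifts lie from +0.4 kcal/mol to +0.8 kcal/mol, around a median of +0.6 kcal/mol; this step is not one of the counted; it lies within that span. When a further step of the class is taken up, the barrier in the gas phase plus 0.6 kcal/mol serves as the estimate of the one in the conductor-like model of toluene; the margin that goes with the estimate is 0.2 kcal/mol, the span's greatest distance from the median; no error of a continuum model is in that margin, only the spread of the shift. This step's barrier by the rule is 11.2 kcal/mol plus 0.6 kcal/mol, which is 11.8 kcal/mol, beside 11.7 kcal/mol computed in the conductor-like model of toluene, a distance of 0.1 kcal/mol, inside the margin; with nothing added the gap would be 0.5 kcal/mol.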